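The bonds to be made in `[F:7][C:9][F:1].CC(C)(c1c(F)c(F)c(F)c(F)c1F)[C:6]#[CH:4]>>CC(C)(c1c(F)c(F)c(F)c(F)c1F)[C:6]1=[CH:4][C@:9]1([F:7])[F:1]` are C9-C4 and C9-C6, and C4-C6 drops to a double bond. As drawn, no bond breaks outright: this is an addition of one partner across the triple bond of the other. The one partner, `[F:7][C:9][F:1]`, is difluorocarbene. Its carbon, C9, carries the two fluorine atoms F7 and F1 and has two bonds in all, with no charge drawn on it. Two bonds and a nonbonding pair make six valence electrons at C9, so this carbon is short of an octet.

The other partner, `[CH:4]#[C:6]C(C)(C)c1c(F)c(F)c(F)c(F)c1F`, is a terminal alkyne. C4 is its end carbon and bears the one alkyne hydrogen; C6 is the inner carbon and bears a quaternary carbon. That quaternary carbon holds two methyl groups and a pentafluorophenyl ring, a six-membered ring with fluorine on each of its five free positions. None of these groups takes part in the bond changes as drawn: the methyl groups, the aromatic substituent and the hydrogen on C4 stand in the product where they stood in the alkyne.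

Counting bonds leads to the product. C9 ends with four bonds, two to fluorine and two to the alkyne carbons, and so reaches an octet. C4 and C6 each keep four bonds, with C9 taking the place of one bond between them. The product, `CC(C)([C:6]1=[CH:4][C:9]1([F:7])[F:1])c1c(F)c(F)c(F)c(F)c1F`, is a cyclopropene, a three-membered ring with one double bond. The ring carbon outside that double bond is C9, which holds both fluorines; the alkene carbon with the substituent is C6, and the one with hydrogen is C4. The question now is how high the barrier of this addition stands.

No structure was relaxed in a solvent: each number there rests on single points at the gas-phase geometries and is set against the gas phase; energies are electronic, at B3LYP-D3(BJ)/def2-SVP, the barrier counted from the complex of the two partners; 0.5 kcal/mol or less counts as about the same. For the addition of C9 to the triple bond, the calculation gives a barrier of 8.6 kcal/mol in the gas phase. In acetonitrile the conductor-like model raises the barrier by 0.4 kcal/mol and SMD lowers it by 0.3 kcal/mol: both count as about the same as in the gas phase. In toluene the conductor-like model raises the barrier by 0.3 kcal/mol and SMD lowers it by 0.7 kcal/mol: the first counts as about the same as in the gas phase. Between the two solvents in the conductor-like model the barrier differs by 0.1 kcal/mol, which counts as about the same. The charges are IAO charges. The labelled atoms are the carbene carbon C9, its fluorines F7 and F1, and the alkyne carbons C4 and C6; at them C9-C4 and C9-C6 form and C4-C6 drops to a double bond. Signs aside, the labelled atoms bear about as much charge at the transition state as at the reactant end of the path. Of every 100 steps computed alike whose labelled atoms bear about as much charge, signs aside, at the transition state, acetonitrile in the conductor-like model lowers the barrier in 46, leaves it about the same in 36 and raises it in 18: this step is one of the 36 with about the same barrier; in SMD acetonitrile leaves this step's barrier about the same.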